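What barrier does the step `CCCCC#CC(=O)[C@@]12C[C@@H]3[C@H](C)CC[C@H]3[C@@]3(C=O)C[C@@H]1C=C(C(C)C)[C@@]23[C@:9](OCC(F)(F)F)([O-:4])[NH2+:11]CCC.c1cc[nH:2][c:1](=[O:5])c1>>CCCCC#CC(=O)[C@@]12C[C@@H]3[C@H](C)CC[C@H]3[C@@]3(C=O)C[C@@H]1C=C(C(C)C)[C@@]23[C@:9](OCC(F)(F)F)([OH:4])[NH:11]CCC.c1cc[n:2][c:1]([OH:5])c1` have, and how long are the bonds to H11 at its transition state?

The forecaster could see the structures on both sides and the bonds that change, along with the setting of the calculation, and could see none of its numbers. On the left, C9 bears O4 with a negative formal charge, the oxygen of the trifluoroethoxy group, and N11 with a positive formal charge. N11 carries H11 and a propyl group. The pyridone has H2 on the ring nitrogen N2 and O5 on C1. On the right, the former H2 is bonded to O4, the former H11 is bonded to O5, and the ring nitrogen N2 bears no hydrogen. Two bonds form, O4-H2 and H11-O5, and two break, N11-H11 and N2-H2.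

In kind, the step is a proton relay via 2-pyridone that turns a zwitterionic tetrahedral adduct into the neutral form.

The forecaster reasoned that the reactant would be very high in energy in the gas phase, since charge separation would have nothing there to stabilise it. It argued that the step would be strongly exergonic even after paying for what it mistook for the less favourable tautomer of the pyridone (in the gas phase the hydroxy form is slightly the more stable), and that this should keep the barrier down. The forecaster expected a loss of zero-point energy in the transferring bonds to reduce the barrier further. It judged the entropy change to be minor.

For the geometry, the forecaster pictured a concerted but asynchronous process. It reasoned that O4 would be strongly basic, so H2 should be largely transferred at the saddle point. That would leave a pyridonate-like anion paired with the ammonium. The forecaster thought that the remaining transfer of H11 would be downhill, between a closely held donor and acceptor. The transition state should therefore be early with respect to H11, with the N11-H11 bond only modestly stretched and the forming H11-O5 distance longer than that.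

Both geometries and energies were taken from OrbMol v2 (a neural network potential). Throughout, the zero is the path's first minimum, with gas-phase free energy (298 K and 1 atm, low modes treated after Grimme); in that minimum the molecules lie together as a single complex.

On balance the step shows a reaction energy that comes to -0.8 kcal/mol between the two end minima, where the products stay together as one complex. At this level and from this zero, the step is less exergonic than the forecaster expected. The climb to the saddle point comes out as a barrier of 3.8 kcal/mol. The blind guess of 3.0 kcal/mol for the barrier was 0.8 kcal/mol too low. Just one starting conformer and arrangement of the partners was followed.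

Now the geometry, beginning with H2. On the pyridone side the computation yields N2-H2 at 1.04 Å at the reactant end, against N2-H2 measuring 1.38 Å in the transition state. On the oxygen side stand O4-H2 measuring 1.13 Å in the transition structure and O4-H2 measuring 0.99 Å at the end of the path.

Bond orders are Wiberg values, from GFN2-xTB. Around H2 the saddle point has O4-H2 with a bond order of 0.53 in the transition structure and N2-H2 with a bond order of 0.33. Around H11 it has N11-H11 with a bond order of 0.68 and H11-O5 with a bond order of 0.20. The two carbon-oxygen bonds appear with C9-O4 with a bond order of 1.15 and O5-C1 with a bond order of 1.39.

The remaining lengths are those around H11. The nitrogen side begins with N11-H11 of length 1.04 Å in the path's first minimum, and the computed saddle point shows N11-H11 at 1.11 Å in the transition structure. The guess of 1.20 Å for N11-H11 lay 0.09 Å too long.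

On the oxygen side, the product has an H11-O5 length of 1.00 Å at the product end of the path, and the saddle point has H11-O5 of length 1.48 Å in the transition state. The forecast of 1.35 Å for H11-O5 lay 0.13 Å too short. The potential was fitted to ωB97M-V in def2-TZVPD. A correction fitted to DFT on like steps lowered the energy of the saddle point by three tenths of a kcal/mol.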